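Let us put on the whiteboard what the forecaster could see, and what not. It could see the structures, the bonds that change, the method and the medium. It saw none of the calculated numbers.

The reactant is `[H]/N=[C:3](\C)[C@H:5](C)[C:1](=O)[OH:9]`. C5 carries a methyl group and sits between the imine carbon C3 and the carboxyl carbon C1, and the hydroxyl oxygen O9 is bonded to C1. The products are `C[CH:5]=[C:1]=O` and `[H]/N=[C:3](\C)[OH:9]`. Reading one side against the other, C3-O9 forms, C5-C3 breaks and C1-O9 breaks, while C5-C1 rises to a double bond. The hydroxyl group moves as a whole, with its hydrogen still on O9. The reacting atoms C1, O9, C3 and C5 close a ring of four atoms at the transition state.

Now the forecast. The forecaster reasoned that no hydrogen moves, so no wider relay would be there to ease the exchange. It expected all four atoms to be squeezed into one small cycle with bent angles at each corner. The forecaster argued that an exchange of sigma bonds among four centres on carbon should be costly. It thought the imine nitrogen might polarise C3 toward the incoming oxygen, and that the methyl group on C5 might steady the growing ketene, but it judged that neither would make up for the cost of the small cycle. From there the forecaster concluded that the barrier should be very high. The forecaster also assumed an energetically unfavourable step, because strong bonds would be traded for a ketene and the poorer tautomer of an amide. It inferred that the transition state would be late and product-like. C1-O9 should then be considerably stretched, and C5-C3 should be on its way to cleavage at a still greater distance.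

We turn to the calculation and start with geometry. For the bond from C5 to the imine carbon, the optimised structures show C5-C3 measuring 1.52 Å at the reactant end of the path and C5-C3 measuring 1.80 Å at the transition state. On this distance, the forecast of 2.05 Å for C5-C3 is 0.25 Å longer than the calculated value. Next we look at the bond that releases the hydroxyl group, where we find C1-O9 measuring 1.33 Å at the reactant end of the path and C1-O9 measuring 1.85 Å at the transition state. The forecast of 1.90 Å for C1-O9 is 0.05 Å longer than the calculated value and counts as a hit. The new bond completes the ring, with C3-O9 measuring 1.57 Å and C3-O9 measuring 1.35 Å at the product end of the path.

How far has each bond come at the saddle point? A word on the terms before we answer: by bond order is meant the Wiberg bond order in the IAO basis, by charge the IAO charge. For the two bonds to oxygen, C3-O9 stands at 64% of its change in bond order at the transition state, and C1-O9 stands at 65% of its change in bond order. For the carbon-carbon bond, C5-C3 stands at 38% of its change in bond order. Over the set, the three forming and breaking bonds have made 56% of their change in bond order on average. As to where the saddle point sits on the path, the blind forecast that the transition state would be late does not hold: the transition state is central.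

What remains is the height of the climb, and we need a convention for it: the level is B3LYP-D3(BJ)/def2-SVP in the gas phase and the energies are given in electronic energy, unless something else is named; a barrier is counted from the minimum at the reactant end of the path. Two other functionals, applied to the same geometries, yield a barrier of 87.9 kcal/mol in electronic energy above the minimum at the reactant end of the path at M06-2X/def2-TZVP//B3LYP-D3(BJ)/def2-SVP in the gas phase and a barrier of 86.9 kcal/mol in electronic energy above the minimum at the reactant end of the path at ωB97M-V/def2-TZVP//B3LYP-D3(BJ)/def2-SVP in the gas phase. The geometry's own method returns a barrier of 88.4 kcal/mol in electronic energy above the minimum at the reactant end of the path at B3LYP-D3(BJ)/def2-SVP in the gas phase. Against that number, the blind forecast of 57.0 kcal/mol for the barrier in electronic energy above the minimum at the reactant end of the path at B3LYP-D3(BJ)/def2-SVP in the gas phase lies 31.4 kcal/mol under the calculated value.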